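`C/[N:7]=[N+:2](\C)[N-:9]C(=O)C(F)(F)F.C/[CH:1]=[CH:6]/OC(F)(F)F`

The bonds to be made and broken lie among N7, N2, N9, C1 and C6 in this reaction: `C/[N:7]=[N+:2](\C)[N-:9]C(=O)C(F)(F)F.C/[CH:1]=[CH:6]/OC(F)(F)F>>C[N:7]1[N:2](C)[N:9](C(=O)C(F)(F)F)[C@H:1](C)[C@H:6]1OC(F)(F)F`.

The step drawn here, read from left to right, is a 1,3-dipolar cycloaddition of an azimine to an alkene.

What does each molecule bring? The azimine `C/[N:7]=[N+:2](\C)[N-:9]C(=O)C(F)(F)F` is a chain of three nitrogens. N7 bears a methyl group and is drawn with a double bond to N2. N2 bears a second methyl group and the formal positive charge. N9 bears the formal negative charge and a trifluoroacetyl group, joined through its carbonyl carbon. The alkene `C/[CH:1]=[CH:6]/OC(F)(F)F` has its double bond between C1 and C6. C1 bears a methyl group and one hydrogen, C6 a trifluoromethoxy group and one hydrogen, and these two groups are drawn trans across the double bond.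

Which ends meet? Two bonds form. The terminal nitrogen N7 joins C6, the carbon with the trifluoromethoxy group, and N7-C6 is a new bond. The terminal nitrogen N9 joins C1, the carbon with the methyl group, and N9-C1 is a new bond.

What happens to the bonds already there? No pair of atoms comes apart. N7-N2 drops to a single bond, and C6-C1 drops to a single bond. N2-N9 is drawn single on both sides of the reaction.

What shape does the step take at its saddle point? The transition state is endo, and its reacting atoms form a ring of five atoms. Endo and exo go by the alkene's methyl group here, and not by its ether group.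

What is new in the product? The product `C[C@@H:1]1[C@@H:6](OC(F)(F)F)[N:7](C)[N:2](C)[N:9]1C(=O)C(F)(F)F` holds a new ring of five atoms, three nitrogens and two carbons, with every ring bond single and both formal charges gone. N7 now bears its methyl group and C6, and N9 its trifluoroacetyl group and C1. C1 and C6 are stereocentres.

Counted from the separated molecules: electronic energies, gas phase, geometries from B3LYP-D3(BJ)/def2-SVP throughout. Between B3LYP-D3(BJ)/def2-SVP and B3LYP-D3(BJ)/def2-TZVP this step's barrier moves by +8.4 kcal/mol: from 6.8 kcal/mol to 15.2 kcal/mol. Its class, 154 steps computed alike, has a median of +6.4 kcal/mol for that change, with eight of ten from +4.5 kcal/mol to +7.8 kcal/mol: this step lies over the upper end of that span. What to allow for on a next step of this class computed alike: 1.9 kcal/mol around the barrier at B3LYP-D3(BJ)/def2-SVP with the class's median added, as in eight of ten or more of these steps. For this step the sum is 13.2 kcal/mol and the barrier at B3LYP-D3(BJ)/def2-TZVP 15.2 kcal/mol: 2.0 kcal/mol apart, outside the allowance.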